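The atom labels mark the bonds to be made and those that lose their double-bond status: `C[CH:2]=[O:8].C[C:3](N)=[CH2:6]>>C[C@@H:2]1[O:8][CH2:6][C@:3]1(C)N`. What changes in this step is this: a carbon-carbon bond forms, a carbon-oxygen bond forms, a carbon-carbon double bond becomes a single bond and a carbon-oxygen double bond becomes a single bond; the class of this step holds steps that start from two molecules, taken from a public data set and computed anew, that share one pattern of such changes with it. For the class it counts which bonds change and which of them share an atom, nothing else in the molecules; no member has more than 10 non-hydrogen atoms. C3-C2 and C6-O8 are the two new bonds to be made. C3-C6 drops to a single bond, and C2-O8 drops to a single bond. On one side stands acetaldehyde, `C[CH:2]=[O:8]`: C2 is its carbonyl carbon, carrying a methyl group and a hydrogen, and O8 is its carbonyl oxygen. On the other side stands a small enamine, `[CH2:6]=[C:3](C)N`: C3 carries a methyl group and a primary amino group, and C6 is the methylene end of the double bond, with its two hydrogens. Neither molecule has a ring or a formal charge. The carbon that bonds to C2 is C3, the one with the amino group on it, and the methylene carbon C6 is the one that bonds to O8. The product `C[C@@H:2]1[O:8][CH2:6][C@:3]1(C)N` is an oxetane, a ring of four atoms with O8 as its one oxygen. C2 and C3 are now neighbouring ring carbons and stereocentres as drawn: C2 bears the methyl group and a hydrogen, and C3 bears the methyl group and the amino group. On geometries from B3LYP-D3(BJ)/def2-SVP throughout: electronic energies in the gas phase, with barriers from the separated molecules. Between B3LYP/def2-SVP and B3LYP-D3(BJ)/def2-SVP this step's barrier moves by -5.5 kcal/mol: from 71.4 kcal/mol to 65.9 kcal/mol. Of its class 193 steps are computed alike: for them that move has a median of -5.7 kcal/mol, and eight of ten lie between -7.1 kcal/mol and -4.8 kcal/mol: this step lies inside that span. What carries over to a next step computed alike is the barrier at B3LYP/def2-SVP plus the class's median, with an allowance of 1.4 kcal/mol, as an estimate of the barrier at B3LYP-D3(BJ)/def2-SVP: eight of ten or more of the counted steps lay inside. If nothing is added, this step's barrier at B3LYP/def2-SVP is 5.5 kcal/mol off the one at B3LYP-D3(BJ)/def2-SVP; adding the median gives 65.7 kcal/mol and leaves 0.2 kcal/mol: within the allowance. This step is itself among the 193 steps counted.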